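Notes on the sulfine and the alkyne, reading the drawings before anything else. The sulfine is `CC(C)/[CH:4]=[S+:6]/[O-:3]`. C4 carries an isopropyl group and one hydrogen and is double-bonded to S6. S6 is drawn with the formal positive charge, and O3 hangs on it with the formal negative charge. The alkyne is `c1cc(C[C:8]#[CH:1])co1`. Its triple bond runs between C8 and C1. C1 holds its hydrogen and nothing else, while C8 carries a methylene group that leads on to a furan ring. That methylene stands between the triple bond and the furan, so the ring is not directly attached to either alkyne carbon.

The fork comes from the two ways of laying one molecule on the other. C4 and O3 are the sulfine atoms that take new partners, and S6 stays between them. In the substituted carbon at carbon path, `CC(C)/[CH:4]=[S+:6]/[O-:3].c1cc(C[C:8]#[CH:1])co1>>CC(C)[C@@H:4]1[S:6][O:3][CH:1]=[C:8]1Cc1ccoc1`, C4-C8 forms and O3-C1 forms, giving `CC(C)[C@@H]1SOC=C1Cc1ccoc1`. In the substituted carbon at oxygen path, `CC(C)/[CH:4]=[S+:6]/[O-:3].c1cc(C[C:8]#[CH:1])co1>>CC(C)[C@@H:4]1[S:6][O:3][C:8](Cc2ccoc2)=[CH:1]1`, C4-C1 forms and O3-C8 forms, giving `CC(C)[C@H:4]1[CH:1]=[C:8](Cc2ccoc2)[O:3][S:6]1`. Each product holds a five-membered ring made of C4, S6, O3 and the two former alkyne carbons, and C4-S6 drops to a single bond and C1-C8 to a double bond in both.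

The forecaster pictured the sulfine as a bent dipole with C4 and O3 as its reacting ends. The forecaster argued that forming C4-C8 would bring the isopropyl and furylmethyl groups together. The forecaster reasoned that C1 would have the larger frontier coefficient and would pair with the nucleophilic carbon end. The forecaster reasoned that O3 should then bond to C8 as the better acceptor of a heteroatom. The forecaster expected that the substituted carbon at oxygen path would have the lower barrier. The forecaster judged that the directing alkyl group would limit the gap.

What follows is electronic energy at ωB97M-V/def2-TZVP on geometries from B3LYP-D3(BJ)/def2-SVP in the gas phase wherever nothing else is named, with each barrier counted from the separated molecules. The blind forecast that the substituted carbon at oxygen path would have the lower barrier holds: the barrier in electronic energy above the separated molecules at ωB97M-V/def2-TZVP//B3LYP-D3(BJ)/def2-SVP in the gas phase on the substituted carbon at oxygen path, 19.8 kcal/mol, is lower than that on the substituted carbon at carbon path, 21.8 kcal/mol. Now the size of the split: the blind forecast of 2.5 kcal/mol for the gap by which the substituted carbon at oxygen path would lie below the other, both barriers taken in electronic energy above the separated molecules at ωB97M-V/def2-TZVP//B3LYP-D3(BJ)/def2-SVP in the gas phase, came out 0.5 kcal/mol too large, which counts as a hit. The gap itself: the barrier in electronic energy above the separated molecules at ωB97M-V/def2-TZVP//B3LYP-D3(BJ)/def2-SVP in the gas phase of the substituted carbon at oxygen path lies 2.0 kcal/mol below that of the substituted carbon at carbon path. The substituted carbon at oxygen path is favoured over the substituted carbon at carbon path, of the paths computed.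

A second pair of barriers sits beside these: the barrier in electronic energy above the separated molecules at B3LYP-D3(BJ)/def2-SVP in the gas phase on the substituted carbon at oxygen path, 9.4 kcal/mol, is lower than that on the substituted carbon at carbon path, 10.7 kcal/mol. At the product end of the two paths, the reaction energy in electronic energy between the separate, relaxed molecules of the two sides at ωB97M-V/def2-TZVP//B3LYP-D3(BJ)/def2-SVP in the gas phase on the substituted carbon at carbon path, -54.1 kcal/mol, is higher than that on the substituted carbon at oxygen path, -55.8 kcal/mol.

Now the saddle points, with the terms fixed: by bond order is meant the Wiberg bond order in the IAO basis, by charge the IAO charge, at B3LYP-D3(BJ)/def2-SVP. The transition state is early in both paths. The two paths are about the same in the mean share of their change in bond order that the two forming bonds have made and the charge on C4, all at the transition state.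

What differs, then? One question is how evenly the two new bonds are made. The synchronicity at the transition state of the substituted carbon at carbon path, 0.95, is larger than that at the transition state of the substituted carbon at oxygen path, 0.77. C4-C8 and O3-C1 are about equally far along at the transition state of the substituted carbon at carbon path.

Next the atoms of the alkyne. The calculation assigns -0.09 e on C8 at the transition state of the substituted carbon at carbon path and -0.13 e on C1. Beside these stand -0.26 e on C1 at the transition state of the substituted carbon at oxygen path and 0.06 e on C8.

The sulfine oxygen comes last. The charge on O3 at the transition state of the substituted carbon at oxygen path, -0.74 e, is more negative than that at the transition state of the substituted carbon at carbon path, -0.69 e.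

Does the barrier go with the charge on O3 at the transition state in this pair?

In this pair the lower barrier in electronic energy above the separated molecules at ωB97M-V/def2-TZVP//B3LYP-D3(BJ)/def2-SVP in the gas phase goes with the more negative charge on O3 at the transition state.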